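`CC(=O)N(C)[C:8]1=[CH:4][C@H:7]([B:6](C)C)[CH:9]=[CH:2]1`

Which groups sit on or next to the reacting atoms? A dimethylboryl group stands on C7, the one saturated ring carbon, and an amide nitrogen stands on C8. The drawn molecule has a five-membered carbon ring. C7 has C4 and C9 as its ring neighbours, while C8 is bonded to C4 and C2. The reaction as drawn is `CC(=O)N(C)[C:8]1=[CH:4][C@H:7]([B:6](C)C)[CH:9]=[CH:2]1>>CC(=O)N(C)[C:8]1=[CH:2][C@@H:9]([B:6](C)C)[CH:7]=[CH:4]1`. Read from the drawing, B6-C7 breaks and B6-C9 forms. C7-C4 rises to a double bond, C2-C8 rises to a double bond, C9-C2 drops to a single bond, and C8-C4 drops to a single bond. The step drawn here, read from left to right, is a [1,5]-sigmatropic shift of a boryl group around a cyclopentadiene ring. The two sides of this step are mirror images of one molecule, which a drawing without stereo marks does not show: the step is degenerate.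

What has to be known next is how hard this move is, and the structures alone can only prompt a guess. The forecaster reasoned that the empty p orbital on boron would accept electron density from the diene as the old bond weakened. It pictured boron bridging the C7-C9 edge in the transition state. The forecaster argued that the amide nitrogen on C8 should enrich the diene and keep the barrier low. The forecaster judged that the substitution pattern was identical on the two sides. It concluded that the reaction should be thermoneutral.

How high is the saddle point, and from what zero is it counted? What follows is electronic energy at ωB97M-V/def2-TZVP on geometries from B3LYP-D3(BJ)/def2-SVP in the gas phase wherever nothing else is named, with each barrier counted from the reactant at its lowest located minimum. For this saddle point the calculation gives a barrier in electronic energy above the reactant at its lowest located minimum at ωB97M-V/def2-TZVP//B3LYP-D3(BJ)/def2-SVP in the gas phase that comes to 5.7 kcal/mol. The blind forecast of 10.0 kcal/mol for the barrier in electronic energy above the reactant at its lowest located minimum at ωB97M-V/def2-TZVP//B3LYP-D3(BJ)/def2-SVP in the gas phase was 4.3 kcal/mol too high.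

Does that figure depend on the functional and basis chosen? The barrier in electronic energy above the reactant at its lowest located minimum in the gas phase, always with the saddle point and the minima on both sides as optimised at B3LYP-D3(BJ)/def2-SVP, comes to 6.3 kcal/mol at B3LYP-D3(BJ)/def2-SVP, 3.9 kcal/mol at PBE0-D3(BJ)/def2-SVP, 6.1 kcal/mol at ωB97X-D/def2-TZVP and 5.7 kcal/mol at ωB97M-V/def2-TZVP. How far does each of two of these sit from the level of the geometry? In electronic energy in the gas phase, the change from B3LYP-D3(BJ)/def2-SVP to PBE0-D3(BJ)/def2-SVP//B3LYP-D3(BJ)/def2-SVP lowers the barrier, counted from the reactant at its lowest located minimum, by 2.4 kcal/mol. In electronic energy in the gas phase, the change from B3LYP-D3(BJ)/def2-SVP to ωB97X-D/def2-TZVP//B3LYP-D3(BJ)/def2-SVP moves the barrier, counted from the reactant at its lowest located minimum, by 0.2 kcal/mol, which counts as about the same.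

What does a surrounding continuum do to the barrier? Going from the gas phase to a conductor-like polarizable continuum model of acetonitrile at B3LYP-D3(BJ)/def2-SVP, in electronic energy, moves the barrier, counted from the reactant at its lowest located minimum, by 0.4 kcal/mol, which counts as about the same. Going from the gas phase to the SMD (solvation model based on density) continuum model of acetonitrile at B3LYP-D3(BJ)/def2-SVP, in electronic energy, moves the barrier, counted from the reactant at its lowest located minimum, by 0.2 kcal/mol, which counts as about the same. Going from the gas phase to a conductor-like polarizable continuum model of toluene at B3LYP-D3(BJ)/def2-SVP, in electronic energy, moves the barrier, counted from the reactant at its lowest located minimum, by 0.2 kcal/mol, which counts as about the same. Going from the gas phase to the SMD (solvation model based on density) continuum model of toluene at B3LYP-D3(BJ)/def2-SVP, in electronic energy, moves the barrier, counted from the reactant at its lowest located minimum, by 0.0 kcal/mol, which counts as about the same.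

Where, then, does the step lead? The path ends on a 0.0 kcal/mol reaction energy in electronic energy between the minima at the two ends of the path at ωB97M-V/def2-TZVP//B3LYP-D3(BJ)/def2-SVP in the gas phase. It also carries a 0.2 kcal/mol reaction energy in electronic energy between the minima at the two ends of the path at B3LYP-D3(BJ)/def2-SVP in the gas phase. The two sides show a 0.0 kcal/mol reaction energy in electronic energy between the separate, relaxed molecules of the two sides at ωB97M-V/def2-TZVP//B3LYP-D3(BJ)/def2-SVP in the gas phase. The blind forecast of 0.0 kcal/mol for the reaction energy in electronic energy between the separate, relaxed molecules of the two sides at ωB97M-V/def2-TZVP//B3LYP-D3(BJ)/def2-SVP in the gas phase was exactly right, which counts as a hit.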